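We put the step on the board and look at it with the forecaster: `CC[S:9][O:2][CH2:3][C:7]#[C:4]C>>CC[S@:9]([C:4](C)=[C:7]=[CH2:3])=[O:2]`. The forecaster thought of one concerted motion across five atoms, S9, O2, C3, C7 and C4. The step drawn here, read from left to right, is a [2,3]-sigmatropic rearrangement of a propargylic sulfenate to an allenyl sulfoxide.

Let us read the drawing atom by atom. On the left, S9 carries the ethyl group and is bonded to O2, O2 is bonded to the methylene carbon C3, and C3 is bonded to the alkyne carbon C7, whose triple bond runs to C4, the carbon with the methyl group. On the right, S9 is bonded to C4 and double-bonded to O2, while C4, C7 and C3 make up an allene. So C4-S9 forms and C3-O2 breaks. In the drawing, C7-C3 rises to a double bond, O2-S9 rises to a double bond, and C4-C7 drops to a double bond.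

The forecaster reasoned that a large and polarisable sulfur would begin its new bond at long range. It reasoned that the high-lying sulfur lone pair and a strong sulfoxide bond would make the step clearly exothermic. The forecaster concluded that a downhill step should put the transition state early, toward the reactant side. The carbon-oxygen bond should then be only moderately stretched, and the carbon-sulfur bond should still be long. The forecaster reasoned that these same features would ease the barrier.

Now to the optimised structures, beginning with the bond that breaks. Here we have C3-O2 measuring 1.43 Å at the reactant end of the path, then C3-O2 measuring 1.97 Å at the transition state. The forecast of 1.95 Å for C3-O2 was 0.02 Å too short, which counts as a hit.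

Now the new bond: the calculation shows C4-S9 measuring 2.31 Å. The forecast of 2.45 Å for C4-S9 was 0.14 Å too long, which counts as a hit. The same bond ends as C4-S9 measuring 1.85 Å at the product end of the path.

One convention goes on the board here: by bond order is meant the Wiberg bond order in the IAO basis, by charge the IAO charge, at B3LYP-D3(BJ)/def2-SVP. On the sulfur we write S9 with a charge of 0.31 e at the reactant end of the path, then S9 with a charge of 0.68 e at the transition state. On its neighbour we write O2 with a charge of -0.50 e at the reactant end of the path, then O2 with a charge of -0.68 e at the transition state.

How far have the bonds come? The transition state carries C4-S9 with a bond order of 0.39 and C3-O2 with a bond order of 0.42. Around the rest of the array we find C7-C3 with a bond order of 1.47, O2-S9 with a bond order of 1.14 and C4-C7 with a bond order of 2.29. C4-S9 stands at 49% of its change in bond order, and C3-O2 stands at 56% of its change in bond order. The two forming and breaking bonds have made 53% of their change in bond order on average. As for the look of this structure, the blind forecast that the transition state would be early does not hold: the transition state is central.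

We turn now to the energies. What follows is electronic energy at ωB97M-V/def2-TZVP on geometries from B3LYP-D3(BJ)/def2-SVP in the gas phase wherever nothing else is named, with each barrier counted from the minimum at the reactant end of the path. The path has a single stage. Between its two ends we have a reaction energy in electronic energy between the minima at the two ends of the path at ωB97M-V/def2-TZVP//B3LYP-D3(BJ)/def2-SVP in the gas phase that comes to -0.5 kcal/mol. At this level and between these minima, the step is less exothermic than the forecaster expected.

What does a continuum around the molecule do? Going from the gas phase to the SMD (solvation model based on density) continuum model of acetonitrile at B3LYP-D3(BJ)/def2-SVP, in electronic energy, moves the barrier, counted from the reactant at its lowest located minimum, by 0.1 kcal/mol, which counts as about the same. Going from the gas phase to the SMD (solvation model based on density) continuum model of toluene at B3LYP-D3(BJ)/def2-SVP, in electronic energy, moves the barrier, counted from the reactant at its lowest located minimum, by 0.3 kcal/mol, which counts as about the same.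

That leaves the height of the climb, which we write down method by method. The barrier in electronic energy above the minimum at the reactant end of the path in the gas phase, always with the saddle point and the minima on both sides as optimised at B3LYP-D3(BJ)/def2-SVP, comes to 23.2 kcal/mol at B3LYP-D3(BJ)/def2-SVP, 17.2 kcal/mol at B3LYP-D3(BJ)/def2-TZVP, 26.4 kcal/mol at M06-2X/def2-TZVP, 24.2 kcal/mol at PBE0-D3(BJ)/def2-SVP and 24.1 kcal/mol at ωB97M-V/def2-TZVP. The blind forecast of 17.0 kcal/mol for the barrier in electronic energy above the minimum at the reactant end of the path at ωB97M-V/def2-TZVP//B3LYP-D3(BJ)/def2-SVP in the gas phase was 7.1 kcal/mol too low.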